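How high is the barrier of this step, when I find several numbers for one saddle point?

Let us read the structures together. Here is the step: `C(CN)[C@H]1[N:6](C[C@@H]2[C@H]([C@@H](O)[C@@H](O2)n2c3ncnc(c3nc2)N)O)CCC1.C[CH2:3][Br:2]>>C[CH2:3][N@@+:6]1(C[C@H]2O[C@@H](n3cnc4c(N)ncnc43)[C@H](O)[C@@H]2O)CCC[C@H]1CCN.[Br-:2]`. On the left, N6 is a ring nitrogen bonded to three carbons: two in its ring and a methylene group that carries the sugar with its adenine base. One ring carbon beside N6 holds a two-carbon chain with a terminal amino group. C3 is a methylene carbon between a methyl group and Br2. On the right, N6 is bonded to four carbons and bears a positive charge, and Br2 stands alone as bromide. The new bond is N6-C3, and C3-Br2 breaks.

What happens here is a displacement of halide from an alkyl halide by a tertiary amine.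

What number belongs to the saddle point of this step? In which kind of energy is it told, and from where is it counted?

Let us fix the setting: gas-phase electronic energy is meant, measured from the isolated molecules, where nothing else is named. Both energies and geometries stem from OrbMol v2 (a neural network potential). For this saddle point the computation shows a barrier of 24.3 kcal/mol, in electronic energy, above the separate molecules. The path was traced from one starting conformer.

What do the vibrations change? The treatment of low modes after Grimme gives each vibration an entropy between that of a harmonic oscillator and that of a free rotor, closer to the rotor the softer the vibration, while zero-point energy and enthalpy stay harmonic. The same saddle point carries a barrier of 39.7 kcal/mol, in free energy (low modes after Grimme, 1 atm and 298 K), above the isolated molecules. The barrier from the separated molecules climbs by 15.4 kcal/mol once free energy replaces electronic energy.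

Now the other question: from where is the barrier counted? With two partners there are two places to count from. The electronic barrier is 7.8 kcal/mol higher from the two partners' complex than from the separated molecules. Counted that other way, the saddle point carries a barrier of 32.1 kcal/mol, in electronic energy, above the partners' complex. The free-energy counterpart is a barrier of 34.2 kcal/mol, in free energy, above the complex of the two partners. The potential approximates ωB97M-V with def2-TZVPD.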